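`CC(C)(c1ccc(Br)cc1)[C:4]#[CH:7].C[S:3][OH:8]>>CC(C)(c1ccc(Br)cc1)[C:4](=[CH2:7])[S@:3](C)=[O:8]`

`CCC(C)(C)[C:4]#[CH:7].C[S:3][OH:8]>>CCC(C)(C)[C:4](=[CH2:7])[S@:3](C)=[O:8]`

Each of the two reactions drawn here, read from left to right, is a syn addition of a sulfenic acid to an alkyne over five centres, giving the vinyl sulfoxide.

What stays the same in the 4-bromophenyl member and the ethyl member is the reacting core. The sulfenic acid partner is the same small molecule in both: sulfur S3 carries a methyl group and the oxygen O8, and O8 carries the hydrogen H8. Each alkyne has a free end. C7 is the end carbon, with its own hydrogen, and C4 is the inner carbon, joined to a carbon that bears no hydrogen and holds two methyl groups.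

The bond changes are identical in both members. Two bonds form, C7-H8 and C4-S3, and one breaks, O8-H8. Hydrogen H8 passes from oxygen to the end carbon, and sulfur attaches to the inner carbon. C7-C4, a triple bond in the alkyne, is drawn as a double bond in the product. S3 keeps O8, and the product draws the pair as a sulfoxide group.

The one group that is changed is the third substituent on the carbon beside C4. In the 4-bromophenyl member it is a benzene ring with bromine at the position opposite the attachment. In the ethyl member it is an ethyl group. Neither C4 nor C7 carries this group, and the carbon that holds it stands between it and C4.

Each product is a vinyl sulfoxide: C7 is now a methylene end with two hydrogens, and C4 bears the sulfoxide sulfur and the carbon with the changed group.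

The geometries come from the gas phase for both media; the numbers compared are electronic energies at B3LYP-D3(BJ)/def2-SVP; either member's barrier starts from the separated molecules; which barrier is the lower is said only for gaps over 1.0 kcal/mol.

In the gas phase one finds a barrier of 3.8 kcal/mol for the 4-bromophenyl member and of 6.5 kcal/mol for the ethyl member, a gap of 2.7 kcal/mol with the 4-bromophenyl member as the lower.

The 4-bromophenyl member's barrier stands at 6.9 kcal/mol and the ethyl member's at 9.2 kcal/mol in a conductor-like polarizable continuum model of acetonitrile; the gap is 2.3 kcal/mol, and the lower barrier is the 4-bromophenyl member's.

Between the gas phase and the conductor-like model of acetonitrile the two barriers move by +3.1 kcal/mol (the 4-bromophenyl member) and +2.7 kcal/mol (the ethyl member): the gap (the ethyl member's barrier less the 4-bromophenyl member's) goes from +2.7 kcal/mol to +2.3 kcal/mol and so moves by 0.4 kcal/mol.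

Across 212 counted pairs of 169 reactions in this class, 2.8 kcal/mol is the median size of a barrier's move and 0.3 kcal/mol that of a gap's; eight of ten gaps move by 0.8 kcal/mol or less; 99 of the pairs have a gap that is called in the gas phase: in the conductor-like model of acetonitrile the order is kept in 84 of these, turned round in none and too close to call in 15; this pair is among those counted.

When a further pair of the class is taken up, what the gap is in the gas phase serves as the estimate in the conductor-like model of acetonitrile, and eight of ten stay within 0.8 kcal/mol of that; the barriers themselves move at least twice as far: 2.8 kcal/mol in the median against 0.3 kcal/mol; these numbers are on the change of medium alone, not on how true the continuum model is.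

Worked on this pair: a move of 0.4 kcal/mol, within the allowance of 0.8 kcal/mol; the pair's order holds: the 4-bromophenyl member has the lower barrier in the gas phase and in the conductor-like model of acetonitrile.

How often such an estimate holds was counted on some computed cases of the class; for further cases it may hold less often.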